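The bonds to be made and broken stand in the labelled reaction `CC(=O)Oc1cccc(-[n:7]2[n:5][c:6](C)[o:3][c:2]2=O)c1>>CC(=O)Oc1cccc([N-:7][N+:5]#[C:6]C)c1.O=[C:2]=[O:3]`: C6-O3 and N7-C2 break, and no new bond joins atoms that start apart. The five-membered ring of the reactant runs through N7, N5, C6, O3 and C2 in turn. C2 carries the exocyclic oxygen, C6 the methyl group, and N7 the aryl ring with its ester group. Opening the ring at C6-O3 and N7-C2 releases C2 and O3 as carbon dioxide, in which C2-O3 rises to a double bond. The chain N7, N5, C6 stays on the aryl ring, with a negative formal charge on N7 and a positive one on N5, and C6-N5, a double bond in the ring, is drawn as a triple bond. The step drawn here, read from left to right, is a loss of carbon dioxide from a 1,3,4-oxadiazol-2(3H)-one to a nitrile imine.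

The saddle point and the minima on both sides were optimised at B3LYP-D3(BJ)/def2-SVP in the gas phase, and every other level named below is a single point on those geometries. How high does the saddle point lie at the level of its own geometry? What does each of the other levels give for this one saddle point, and how far does each number stand from the first?

Unless something else is named, an energy here is an electronic energy at B3LYP-D3(BJ)/def2-SVP in the gas phase, and a barrier is counted from the reactant at its lowest located minimum. The reference number for this step is a 53.3 kcal/mol barrier in electronic energy above the reactant at its lowest located minimum at B3LYP-D3(BJ)/def2-SVP in the gas phase. The first level to compare gives a 53.1 kcal/mol barrier in electronic energy above the reactant at its lowest located minimum at B3LYP/def2-SVP//B3LYP-D3(BJ)/def2-SVP in the gas phase. The other basis set brings the calculation to a 54.4 kcal/mol barrier in electronic energy above the reactant at its lowest located minimum at B3LYP/6-31G(d)//B3LYP-D3(BJ)/def2-SVP in the gas phase. Its counterpart with the dispersion term comes to a 54.6 kcal/mol barrier in electronic energy above the reactant at its lowest located minimum at B3LYP-D3(BJ)/6-31G(d)//B3LYP-D3(BJ)/def2-SVP in the gas phase. Of the two remaining levels, one gives a 58.1 kcal/mol barrier in electronic energy above the reactant at its lowest located minimum at M06-2X/def2-TZVP//B3LYP-D3(BJ)/def2-SVP in the gas phase. The other gives a 58.8 kcal/mol barrier in electronic energy above the reactant at its lowest located minimum at ωB97M-V/def2-TZVP//B3LYP-D3(BJ)/def2-SVP in the gas phase.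

Now the reaction energies, taken in the same order of levels, with carbon dioxide and the nitrile imine apart on the product side. The level of the geometry gives a 43.5 kcal/mol reaction energy in electronic energy between the separate, relaxed molecules of the two sides at B3LYP-D3(BJ)/def2-SVP in the gas phase. Next comes a 39.0 kcal/mol reaction energy in electronic energy between the separate, relaxed molecules of the two sides at B3LYP/def2-SVP//B3LYP-D3(BJ)/def2-SVP in the gas phase. The calculation then has a 40.2 kcal/mol reaction energy in electronic energy between the separate, relaxed molecules of the two sides at B3LYP/6-31G(d)//B3LYP-D3(BJ)/def2-SVP in the gas phase. After it stands a 44.8 kcal/mol reaction energy in electronic energy between the separate, relaxed molecules of the two sides at B3LYP-D3(BJ)/6-31G(d)//B3LYP-D3(BJ)/def2-SVP in the gas phase. The fifth entry is a 44.8 kcal/mol reaction energy in electronic energy between the separate, relaxed molecules of the two sides at M06-2X/def2-TZVP//B3LYP-D3(BJ)/def2-SVP in the gas phase. The sixth is a 47.6 kcal/mol reaction energy in electronic energy between the separate, relaxed molecules of the two sides at ωB97M-V/def2-TZVP//B3LYP-D3(BJ)/def2-SVP in the gas phase.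

How far, then, does each barrier stand from the reference number? At B3LYP-D3(BJ)/def2-SVP, in electronic energy, the D3(BJ) dispersion term moves the barrier, counted from the reactant at its lowest located minimum, by 0.1 kcal/mol, which counts as about the same. For the other basis set, in electronic energy in the gas phase, the change from B3LYP-D3(BJ)/def2-SVP to B3LYP/6-31G(d)//B3LYP-D3(BJ)/def2-SVP raises the barrier, counted from the reactant at its lowest located minimum, by 1.2 kcal/mol (this shift includes the effect of dropping the dispersion correction). With the dispersion term on that basis set, in electronic energy in the gas phase, the change from B3LYP-D3(BJ)/def2-SVP to B3LYP-D3(BJ)/6-31G(d)//B3LYP-D3(BJ)/def2-SVP raises the barrier, counted from the reactant at its lowest located minimum, by 1.3 kcal/mol. For the fifth level, in electronic energy in the gas phase, the change from B3LYP-D3(BJ)/def2-SVP to M06-2X/def2-TZVP//B3LYP-D3(BJ)/def2-SVP raises the barrier, counted from the reactant at its lowest located minimum, by 4.9 kcal/mol. For the sixth, in electronic energy in the gas phase, the change from B3LYP-D3(BJ)/def2-SVP to ωB97M-V/def2-TZVP//B3LYP-D3(BJ)/def2-SVP raises the barrier, counted from the reactant at its lowest located minimum, by 5.5 kcal/mol.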